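You asked: how high is the barrier of this step, and from where is it counted?

Begin with the drawing, and read it atom by atom. Here is the step: `C1CC1[N+:8](=[CH2:2])[O-:1].N#CC[C:4]#[CH:9]>>N#CC[C:4]1=[CH:9][CH2:2][N:8](C2CC2)[O:1]1`. In the first partner, N8 bears the cyclopropyl ring and a formal positive charge, O1 bears a formal negative charge, and C2 is a bare methylene end. The second partner is a terminal alkyne: C9 carries the one hydrogen, and C4 carries a methylene group that ends in the cyano group. Two bonds form, C2-C9 and O1-C4. C2-N8 drops to a single bond, and C9-C4, a triple bond on the left, is a double bond on the right. The product holds a ring of five atoms: O1, N8, C2, C9 and C4. As drawn, from left to right, this step is a 1,3-dipolar cycloaddition of a nitrone to an alkyne.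

What would someone expect from these structures alone? The forecaster reasoned that two closed-shell pi systems must approach each other and that this needs activation. The forecaster thought the alkyne a poorer partner than an electron-poor alkene. The forecaster expected the cyano group to withdraw electron density through the bonds and to lower the barrier slightly. The forecaster judged that the cyclopropyl group adds little. For the whole step, the forecaster reasoned that a triple bond and a nitrone give way to two sigma bonds and a ring double bond. The forecaster expected an exothermic step because the product ring keeps a carbon-carbon double bond.

Now for the calculation. What follows is electronic energy at ωB97M-V/def2-TZVP on geometries from B3LYP-D3(BJ)/def2-SVP in the gas phase, with each barrier counted from the separated molecules, wherever nothing else is named. The climb to the saddle point comes out as a barrier of 10.3 kcal/mol at ωB97M-V/def2-TZVP//B3LYP-D3(BJ)/def2-SVP in the gas phase, in electronic energy, above the separated molecules. The blind forecast of 15.0 kcal/mol for the barrier in electronic energy above the separated molecules at ωB97M-V/def2-TZVP//B3LYP-D3(BJ)/def2-SVP in the gas phase proved 4.7 kcal/mol too high.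

That answers the first half of your question, and the second half needs a look at the zero. Take the minimum at the reactant end of the path as the starting point: the same saddle point then carries a barrier of 18.7 kcal/mol at ωB97M-V/def2-TZVP//B3LYP-D3(BJ)/def2-SVP in the gas phase, in electronic energy, above the complex of the two partners. How far apart do the two zeros lie? Counted from the complex of the two partners the barrier in electronic energy at B3LYP-D3(BJ)/def2-SVP in the gas phase is 10.7 kcal/mol higher than counted from the separated molecules. The depth of the complex is no sharp number here: in a double-zeta basis close partners borrow each other's basis functions, and that lowers both the complex and the transition state by a few kcal/mol against the separated molecules.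

Next, hold the geometries and vary the level of theory. The barrier in electronic energy above the separated molecules in the gas phase, always with the saddle point and the minima on both sides as optimised at B3LYP-D3(BJ)/def2-SVP, comes to 5.4 kcal/mol at B3LYP-D3(BJ)/def2-SVP, 10.0 kcal/mol at M06-2X/6-311+G(d,p), 10.9 kcal/mol at ωB97X-D/6-311+G(d,p), 12.1 kcal/mol at ωB97X-D/def2-TZVP and 10.3 kcal/mol at ωB97M-V/def2-TZVP. Each of these can be held against the level that made the geometries. Set against B3LYP-D3(BJ)/def2-SVP, M06-2X/6-311+G(d,p)//B3LYP-D3(BJ)/def2-SVP raises the barrier, counted from the separated molecules, by 4.6 kcal/mol; both barriers are in electronic energy in the gas phase. Next in the row, set against B3LYP-D3(BJ)/def2-SVP, ωB97X-D/6-311+G(d,p)//B3LYP-D3(BJ)/def2-SVP raises the barrier, counted from the separated molecules, by 5.5 kcal/mol; both barriers are in electronic energy in the gas phase. For the last of these comparisons, set against B3LYP-D3(BJ)/def2-SVP, ωB97X-D/def2-TZVP//B3LYP-D3(BJ)/def2-SVP raises the barrier, counted from the separated molecules, by 6.7 kcal/mol; both barriers are in electronic energy in the gas phase.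

Where does the step lead? The calculation reaches a reaction energy of -55.4 kcal/mol at ωB97M-V/def2-TZVP//B3LYP-D3(BJ)/def2-SVP in the gas phase, in electronic energy, between the separate, relaxed molecules of the two sides. The blind forecast of -42.0 kcal/mol for the reaction energy in electronic energy between the separate, relaxed molecules of the two sides at ωB97M-V/def2-TZVP//B3LYP-D3(BJ)/def2-SVP in the gas phase proved 13.4 kcal/mol too high. The path itself ends with a reaction energy of -43.0 kcal/mol at ωB97M-V/def2-TZVP//B3LYP-D3(BJ)/def2-SVP in the gas phase, in electronic energy, between the minima at the two ends of the path. Its two ends also carry a reaction energy of -40.0 kcal/mol at B3LYP-D3(BJ)/def2-SVP in the gas phase, in electronic energy, between the minima at the two ends of the path.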